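A: What changes, bond by bond, in `N#C[C:1]1=[C:7](C#N)[C@@H:6]2[CH:9]=[CH:3][C@@:10]1(Cl)[CH2:8][CH2:11]2>>N#C[c:1]1[c:10](Cl)[cH:3][cH:9][cH:6][c:7]1C#N.[CH2:11]=[CH2:8]`, and how high is its barrier?

B: Start with the groups on the drawing. The two bonds that break start at the bridgehead carbons C10 and C6. C10 carries a chlorine, and C6 carries a hydrogen. Beside them stand C1 and C7, a doubly bonded pair with a cyano group on each; C1 is joined to C10, and C7 to C6. C3 and C9, the other doubly bonded pair, carry hydrogens; C3 is joined to C10, and C9 to C6. As drawn, from left to right, this step is a retro-Diels-Alder loss of an alkene from a bicyclooctadiene to an arene. Three two-carbon bridges link C6 and C10 in the reactant: C1 and C7, C3 and C9, and the two methylene carbons C8 and C11. C10-C8 breaks and C6-C11 breaks in the same step. C11-C8 rises to a double bond, and this pair leaves as ethene. The two remaining bridges, with C6 and C10, make up the six-membered ring of the arene, in which the chlorine and the two cyano groups stand on three adjacent carbons. Nothing was optimised in a solvent model: the gas-phase geometries are kept, and the energy in such a model is computed on them as they are; a barrier is counted from the reactant at its lowest located minimum; the level is B3LYP-D3(BJ)/def2-SVP throughout, and the kind of energy is electronic. This step has a barrier of 29.9 kcal/mol in the gas phase and one of 29.4 kcal/mol in a conductor-like polarizable continuum model of acetonitrile, and the shift is -0.5 kcal/mol. Looking at all 158 counted steps of this class, eight of ten shifts lie from -1.2 kcal/mol to -0.1 kcal/mol, around a median of -0.7 kcal/mol; this step belongs to those counted and lies within that span. With a further step of the class in view, take 0.7 kcal/mol off its barrier in the gas phase to estimate the one in the conductor-like model of acetonitrile; the margin on that is 0.6 kcal/mol, the span's greatest distance from the median; the margin takes up the spread of the shift: how near a continuum model comes to a real solvent is another matter; with 0.6 kcal/mol of margin on 0.7 kcal/mol, eight cases of ten share the sign of the shift, while its size runs from -1.2 kcal/mol to -0.1 kcal/mol. With this step's own numbers the rule reads 29.9 kcal/mol less 0.7 kcal/mol, or 29.2 kcal/mol; computed in the conductor-like model of acetonitrile, the barrier is 29.4 kcal/mol, so that 0.2 kcal/mol lies between the two, inside the margin; the barrier in the gas phase, left as it is, lies 0.5 kcal/mol from the value computed in the conductor-like model of acetonitrile.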